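`C1CC[S:4]C1.C1CC[CH:2]([Cl:7])C1`

Student: What happens when a ring sulfide meets a chlorinated cyclopentane, and how high is the barrier on the way?

Tutor: Begin with what the drawing gives you. S4 sits in a five-membered ring, with a methylene group on each side of it, and it carries no charge. C2 sits in a ring of five carbons; it bears Cl7 and one hydrogen, and a methylene group stands on each side of it. The reaction as drawn is `C1CC[S:4]C1.C1CC[CH:2]([Cl:7])C1>>C1CC[S+:4]([CH:2]2CCCC2)C1.[Cl-:7]`. On the right of the arrow, S4 has three carbon neighbours and a positive charge, and Cl7 stands alone as an anion. So two bonds change: S4-C2 forms and C2-Cl7 breaks. As drawn, from left to right, this step is a bimolecular alkylation of a sulfide by an alkyl halide to a sulfonium salt.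

Let us see what someone holding only these structures might expect. The forecaster reasoned that S4 would attack C2 from the side opposite Cl7. It reasoned that the two bond changes would be coupled through one transition state, with no intermediate on the path. The forecaster argued that charge would have to be created from neutral partners, and that this should cost more than an anionic displacement. The forecaster judged that the sulfur would be a weak nucleophile, and that a weak nucleophile would let the leaving group run ahead. That reasoning would put the change in C2-Cl7 before the change in S4-C2. The forecaster concluded that the transition state would be late, since charge would build up as the step went on.

Now to the calculation. What follows is electronic energy at B3LYP-D3(BJ)/ma-def2-SVP (with p functions on hydrogen) in a conductor-like polarizable continuum model of acetonitrile wherever nothing else is named, with each barrier counted from the complex of the two partners; the geometries were optimised in that medium too. By bond order is meant the Wiberg bond order in the IAO basis, by charge the IAO charge.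

Let us walk the path from the reactant end. Keep your eye on S4-C2 and C2-Cl7. At 3% of the stretch of the path in which the bonds change the electronic energy at B3LYP-D3(BJ)/ma-def2-SVP (with p functions on hydrogen) in a conductor-like polarizable continuum model of acetonitrile is 5.7 kcal/mol above the complex of the two partners, with S4-C2 at 3.18 Å (bond order 0.02), C2-Cl7 at 2.04 Å (0.81).

Where does the transition state lie? The transition state lies at 44% of the stretch of the path in which the bonds change. The blind forecast that the transition state would be late does not hold: the two forming and breaking bonds have made 46% of their change in bond order at the transition state, on average: by that measure (under 40% early, over 60% late) it is central; where it lies on the way, in per cent of the stretch, is another measure.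

How high is the barrier? The calculation reaches a 24.1 kcal/mol barrier in electronic energy above the complex of the two partners at ωB97M-V/def2-TZVP//B3LYP-D3(BJ)/ma-def2-SVP (with p functions on hydrogen) in a conductor-like polarizable continuum model of acetonitrile. On the path itself stands a 15.6 kcal/mol barrier in electronic energy above the complex of the two partners at B3LYP-D3(BJ)/ma-def2-SVP (with p functions on hydrogen) in a conductor-like polarizable continuum model of acetonitrile. The blind forecast of 25.0 kcal/mol for the barrier in electronic energy above the complex of the two partners at B3LYP-D3(BJ)/ma-def2-SVP (with p functions on hydrogen) in a conductor-like polarizable continuum model of acetonitrile lies 9.4 kcal/mol over the calculated value.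

As for the shape of the path, the blind forecast that the path would run in one stage holds: the path runs in one stage. The forecast that C2-Cl7 would change before S4-C2 along the path has the numbers leaning in its favour: the bond orders put C2-Cl7 ahead, though not by enough on every measure for a firm call.

Now look once more at S4-C2 and C2-Cl7. At 75% of the stretch of the path in which the bonds change the electronic energy at B3LYP-D3(BJ)/ma-def2-SVP (with p functions on hydrogen) in a conductor-like polarizable continuum model of acetonitrile is 9.0 kcal/mol above the complex of the two partners, with S4-C2 at 2.34 Å (bond order 0.65), C2-Cl7 at 2.93 Å (0.06). The point at 75% of that stretch is not the path's end: its energy stands 18.0 kcal/mol above the minimum at the product end of the path. The calculation has a reaction energy of -9.0 kcal/mol in electronic energy between the minima at the two ends of the path at B3LYP-D3(BJ)/ma-def2-SVP (with p functions on hydrogen) in a conductor-like polarizable continuum model of acetonitrile.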